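I start with what is drawn. The reaction of the first member is `C1CC1[N+:4](=[CH2:6])[O-:9].COC(OC)[C:5]#[CH:1]>>COC(OC)[C:5]1=[CH:1][CH2:6][N:4](C2CC2)[O:9]1`. One partner is `[CH2:6]=[N+:4]([O-:9])C1CC1`, with a cyclopropyl group on N4, and it is the same in both members. The other partner is a terminal alkyne: `[CH:1]#[C:5]C(OC)OC` in the dimethoxymethyl member, `[CH:1]#[C:5]CC(C)C` in the isobutyl member. C1 carries a hydrogen. C5 carries the group that varies. Two bonds form: C6-C1 and O9-C5. The varied group sits on an atom that gains a bond, right where O9 arrives. C6-N4 drops to a single bond, and C1-C5 goes from triple to double. The atoms C1, C5, O9, N4 and C6 end up in one five-membered ring. I commit to that reading before any energy.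

What would the change do? The forecaster reasoned that the isobutyl group would leave the alkyne essentially unactivated. The forecaster reasoned that the two oxygens of the dimethoxymethyl group would withdraw electrons through the bonds and lower the alkyne's empty orbital. It thought that this would favour the approach of the nitrone oxygen at C5 and of the carbon end at C1. The forecaster expected the dimethoxymethyl member to have the lower barrier, and it guessed a definite size for the gap.

I need a common footing for the energies: unless something else is named, barriers are counted from the separated molecules and given in electronic energy, in the gas phase, at ωB97M-V/def2-TZVP//B3LYP-D3(BJ)/def2-SVP. The blind forecast that the dimethoxymethyl member would have the lower barrier holds: the barrier in electronic energy above the separated molecules at ωB97M-V/def2-TZVP//B3LYP-D3(BJ)/def2-SVP in the gas phase for the dimethoxymethyl member, 10.4 kcal/mol, is lower than that for the isobutyl member, 13.5 kcal/mol. Now the gap itself. The barrier in electronic energy above the separated molecules at ωB97M-V/def2-TZVP//B3LYP-D3(BJ)/def2-SVP in the gas phase of the isobutyl member lies 3.1 kcal/mol above that of the dimethoxymethyl member. The blind forecast of 2.0 kcal/mol for the gap by which the dimethoxymethyl member would lie below the other, both barriers taken in electronic energy above the separated molecules at ωB97M-V/def2-TZVP//B3LYP-D3(BJ)/def2-SVP in the gas phase, came out 1.1 kcal/mol too small, which counts as a hit.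

I turn to each transition state and ask what the group has touched. The charges are IAO charges and the bond orders are of Wiberg's kind, in the IAO basis, at B3LYP-D3(BJ)/def2-SVP. The bond that starts at the varied carbon is O9-C5. The bond at the other end of the alkyne is C6-C1. I set each bond in one member beside the same bond in the other, and I do the same for the charges on C6 and O9. The two members are about the same in the share of its change in bond order that C6-C1 has made, the share of its change in bond order that O9-C5 has made, the charge on C6 and the charge on O9, all at the transition state. Next, the place on the path. The transition state is early in both members.

What remains are the two alkyne carbons. I take C5 now, the atom that carries the group. The charge on C5 at the transition state of the dimethoxymethyl member, 0.00 e, is more negative than that at the transition state of the isobutyl member, 0.03 e. Then C1, the atom with the hydrogen. The charge on C1 at the transition state of the isobutyl member, -0.28 e, is more negative than that at the transition state of the dimethoxymethyl member, -0.25 e.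

Now the far end of the step. The dimethoxymethyl member ends at `COC(OC)C1=CCN(C2CC2)O1`, the isobutyl member at `CC(C)CC1=CCN(C2CC2)O1`. The reaction energy in electronic energy between the separate, relaxed molecules of the two sides at ωB97M-V/def2-TZVP//B3LYP-D3(BJ)/def2-SVP in the gas phase for the dimethoxymethyl member, -52.8 kcal/mol, and that for the isobutyl member, -52.8 kcal/mol, are about the same. One last pair of barriers remains. The barrier in electronic energy above the separated molecules at B3LYP-D3(BJ)/def2-SVP in the gas phase for the isobutyl member, 8.7 kcal/mol, is higher than that for the dimethoxymethyl member, 4.5 kcal/mol.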